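Two bonds have to break in `C[C@H:4]1[CH:7]=[C:2](C(=O)C(F)(F)F)[CH2:5][C:9](=O)[O:3]1>>C/[CH:4]=[CH:7]\[C:2](C(=O)C(F)(F)F)=[CH2:5].O=[C:9]=[O:3]`, namely C5-C9 and C4-O3. As drawn, from left to right, this step is a retro-hetero-Diels-Alder loss of carbon dioxide from a 3,6-dihydro-2-pyranone to a diene. The reactant `C[C@H:4]1[CH:7]=[C:2](C(=O)C(F)(F)F)[CH2:5][C:9](=O)[O:3]1` is a six-membered cyclic ester with one double bond in its ring. C9 is the ester carbonyl carbon, bonded to the ring oxygen O3 and to the methylene carbon C5. On its other side O3 is joined to C4, a stereocentre as drawn, which carries a methyl group and one hydrogen. C7 carries one hydrogen and is double-bonded to C2. C2 carries a ketone carbonyl, and the far side of that carbonyl bears a trifluoromethyl group. The product side holds two separate molecules. One is the open-chain diene `[CH2:5]=[C:2](/[CH:7]=[CH:4]\C)C(=O)C(F)(F)F`, and the other is carbon dioxide `O=[C:9]=[O:3]`, built from C9, O3 and the ester's carbonyl oxygen. C5-C2 rises to a double bond, which makes C5 a methylene end of the diene. C7-C4 rises to a double bond as well, and the methyl group on C4 is drawn cis to C2 across it. C2-C7 drops to a single bond. O3-C9 rises to a double bond. Electronic energies in the gas phase are used throughout; each reaction energy is taken between the separate, relaxed molecules of the two sides; one set of geometries, optimised at B3LYP-D3(BJ)/def2-SVP, serves both levels. This step's reaction energy is 4.2 kcal/mol at B3LYP/def2-SVP and 8.4 kcal/mol at B3LYP-D3(BJ)/def2-SVP: the reaction energy shifts by +4.2 kcal/mol. For this class (492 counted steps), the median shift is +4.3 kcal/mol and eight of ten fall between +3.6 kcal/mol and +5.9 kcal/mol; this step is among those counted and lies inside that span. As to a further step of the class, add 4.3 kcal/mol to the value at B3LYP/def2-SVP, and the result estimates that step's reaction energy at B3LYP-D3(BJ)/def2-SVP, usually to within 1.6 kcal/mol, as far as that span reaches from the median; such a margin covers the move from one level to the other and says nothing of the error left at the second. Worked on this step, 4.2 kcal/mol plus 4.3 kcal/mol makes 8.5 kcal/mol, where B3LYP-D3(BJ)/def2-SVP gives 8.4 kcal/mol; the two values lie 0.1 kcal/mol apart, inside the margin.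

How often such an estimate holds was counted on some computed cases of the class; for further cases it may hold less often.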